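Student: In `C=C/[CH:6]=[N+:5](/C)[CH2-:4].CC(=O)[C:2]#[CH:7]>>C=C[C@H:6]1[N:5](C)[CH2:4][C:2](C(C)=O)=[CH:7]1`, which bonds have to be made and which have to be broken?

Tutor: C6-C7 and C4-C2 are the two bonds to make. The step drawn here, read from left to right, is a 1,3-dipolar cycloaddition of an azomethine ylide to an alkyne. The ylide stands first on the left side. Its N5 carries a formal positive charge and a methyl group, and it is double-bonded to C6. C6 carries one hydrogen and a vinyl group. C4, the other carbon on N5, is a methylene end with a formal negative charge. The second molecule is the alkyne, whose triple bond joins C7, which carries a hydrogen, to C2, which carries the acetyl group. On the product side, C6-C7 links the vinyl-bearing carbon to the hydrogen-bearing end of the alkyne, and C4-C2 links the methylene end to the acetyl-bearing carbon. These two new bonds close a ring of five atoms: N5, C4, C2, C7 and C6. The drawing has no bond to break. C6-N5 drops to a single bond, and C7-C2 is a double bond in the product. N5 and C4 carry no formal charge on this side. C6 is drawn as a stereocentre, bearing the vinyl group, a hydrogen, N5 and C7.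

One set of geometries, optimised at B3LYP-D3(BJ)/def2-SVP, serves both levels; by reaction energy is meant the difference between the separate, relaxed molecules of the two sides; the energies are electronic, in the gas phase. For this step the calculation gives a reaction energy of -82.8 kcal/mol at B3LYP-D3(BJ)/def2-SVP and of -87.5 kcal/mol at ωB97M-V/def2-TZVP: a shift of -4.7 kcal/mol. In this class, with 482 steps counted, shifts run from -5.5 kcal/mol to -1.4 kcal/mol in eight cases of ten, with a median of -3.8 kcal/mol; this step, one of those counted, lies inside that span. Given a further step of the class, take 3.8 kcal/mol off the value at B3LYP-D3(BJ)/def2-SVP, and the result estimates its reaction energy at ωB97M-V/def2-TZVP; the margin is 2.4 kcal/mol, that span's farthest reach from its median; what the margin covers is the shift's spread among the counted steps, not the error of either level. On this step: -82.8 kcal/mol less 3.8 kcal/mol gives -86.6 kcal/mol, against -87.5 kcal/mol at ωB97M-V/def2-TZVP, 0.9 kcal/mol away, inside the margin.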